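`C[C:8]1(Oc2ccccc2)[CH2:9][C:3](=O)[CH2:7]1>>C[C:8](Oc1ccccc1)=[CH2:7].O=[C:3]=[CH2:9]`

`C[C:8]1(C(F)(F)F)[CH2:9][C:3](=O)[CH2:7]1>>C[C:8](C(F)(F)F)=[CH2:7].O=[C:3]=[CH2:9]`

Taken from left to right as drawn, each of the two reactions is a [2+2] cycloreversion of a cyclobutanone to a ketene and an alkene.

The single change between the two structures is the group on C8: the phenoxy member carries a phenoxy group there, bound through its oxygen, and the trifluoromethyl member a trifluoromethyl group, bound through its carbon. The left-hand side of each reaction is one molecule, a cyclobutanone with a four-membered ring of carbon atoms. In that ring, C3 is the carbonyl carbon, C7 and C9 are methylene carbons, and C8 is bonded to both of them and also bears a methyl group. The right-hand side is two molecules: the ketene, identical for both members, and an alkene that keeps the varied group. The bonds C9-C8 and C7-C3 are gone from the right-hand side, so the ring is open. C9-C3 rises to a double bond in the ketene, and C8-C7 rises to a double bond in the alkene. On both sides the varied group sits directly on C8, an atom whose bonds change. On the left C7 and C9 are the neighbours of C8; on the right C7 alone is, as the methylene end of the alkene. C3 is further off on the left, and on the right it lies in the ketene, apart from the varied group.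

Neither kind of energy has structures of its own: structures and harmonic frequencies are those of B3LYP-D3(BJ)/def2-SVP; the level B3LYP-D3(BJ)/def2-SVP and the gas phase are common to the four reaction energies; lower means more negative or less positive, and a lower member is named only where the two differ by more than 1.0 kcal/mol; one definition serves both members: right-hand side less left-hand side, taken between the separate, relaxed molecules of the two sides; free energy is meant at 298.15 K, with each molecule as an ideal gas at 1 atm; two product molecules have more free motion than the one reactant had, and only the free energy counts that gain of entropy.

In electronic energy the reaction energy of the phenoxy member is 24.0 kcal/mol and that of the trifluoromethyl member 28.6 kcal/mol: the phenoxy member is lower in reaction energy by 4.6 kcal/mol.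

The phenoxy member has a reaction energy of 6.6 kcal/mol in free energy, the trifluoromethyl member one of 11.9 kcal/mol, so that the phenoxy member lies 5.3 kcal/mol lower.

On paper, the trifluoromethyl member's reaction forwards and the phenoxy member's backwards add up to an exchange, whose energy is the trifluoromethyl member's reaction energy less the phenoxy member's.

The shifts from electronic energy to free energy are -17.4 kcal/mol (the phenoxy member) and -16.7 kcal/mol (the trifluoromethyl member); the difference reads +4.6 kcal/mol in electronic energy and +5.3 kcal/mol in free energy and so changes by 0.7 kcal/mol.

In this class, where 49 pairs of 48 reactions are counted, the median shift of a reaction energy is 16.2 kcal/mol in size, the median change of a difference 0.4 kcal/mol; eight in ten differences change by 0.7 kcal/mol or less; a lower member can be named in electronic energy in 38 pairs: in free energy the same member is lower in 38, the other in none, and the call is too close in none; the pairs counted for the class include this pair.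

On a further pair from this class, the difference in electronic energy serves as the estimate in free energy, to within 0.7 kcal/mol eight times out of ten; the ranking is kept in 38 of 38 ranked pairs; single reaction energies are shifted at least twice as much, 16.2 kcal/mol against 0.4 kcal/mol in the median; whether the harmonic treatment is right in itself, these counts do not say.

For this pair the rule is off by 0.7 kcal/mol, a miss within the 0.7 kcal/mol that covers eight pairs in ten; and the phenoxy member keeps the lower reaction energy from electronic energy to free energy.

How often such an estimate holds was counted on some computed cases of the class; for further cases it may hold less often.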